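Look at the labels in `COC(=O)[c:3]1oc(=O)[cH:4][cH:9][cH:6]1.C[C:5]#[CH:8]>>COC(=O)[C@:3]12OC(=O)[C@H:4]([CH:9]=[CH:6]1)[C:5](C)=[CH:8]2`: the bonds to make are C4-C5 and C3-C8, and no bond has to break. The step drawn here, read from left to right, is a Diels-Alder reaction of a 2-pyrone with an alkyne. What are the two molecules? The pyrone is a six-membered ring of five carbons and one oxygen, with a ring carbonyl group between that oxygen and C4. C3 stands on the other side of the ring oxygen and carries the methyl ester group, while C4, C9 and C6 each carry one hydrogen. The alkyne is propyne: C5 carries the methyl group, and C8, its terminal carbon, carries one hydrogen. Which end goes where? C5, with its methyl group, bonds to C4, and C8 bonds to C3, the carbon with the ester group. What happens to the bonds in between? C9-C6 rises to a double bond, C4-C9 and C6-C3 each drop to a single bond, and C5-C8 goes from triple to double. What do you get? In the product, C3 and C4 are bridgeheads joined by three bridges of two atoms each: the ring oxygen with the carbonyl carbon, C6 with C9, and C8 with C5. Every barrier is taken from the separated molecules; a solvent model enters by single points alone, on the geometries optimised in the gas phase; the barriers told here are electronic energies, all at B3LYP-D3(BJ)/def2-SVP. From the gas phase to a conductor-like polarizable continuum model of toluene this step's barrier goes from 19.6 kcal/mol to 20.2 kcal/mol; the shift with the change of medium is +0.6 kcal/mol. In the class as counted, 389 steps, this change of medium moves the barrier by +0.7 kcal/mol in the median; +0.3 kcal/mol to +1.2 kcal/mol covers eight of ten steps; this step is one of the counted; it lies within that span. Should a further step of the class come up, the barrier in the gas phase plus 0.7 kcal/mol serves as the estimate of the one in the conductor-like model of toluene, in most cases within 0.5 kcal/mol (so far does the span reach from its median); the margin speaks of the shift alone and leaves open whether the continuum model is right; at 0.5 kcal/mol the margin is over half of the median's 0.7 kcal/mol: the rule says which way the barrier shifts rather than how far. On the present step 19.6 kcal/mol plus 0.7 kcal/mol comes out at 20.3 kcal/mol; computed in the conductor-like model of toluene, the barrier is 20.2 kcal/mol, a distance of 0.1 kcal/mol, inside the margin; had nothing been added, 0.6 kcal/mol would lie between the two.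

How often such an estimate holds was counted on some computed cases of the class; for further cases it may hold less often.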